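`C=[CH:9]C.C[NH:6]N`

Student: How hard is it for C9 and N6 to join while H9 and H6 leave as dihydrogen, and what does the transition state look like?

Tutor: The forecaster thought at once that this step would be a single exchange between two sigma bonds, with no radical, ion or catalyst involved. Let us first put names to the molecules it looked at. Partner A is `C=[CH:9]C`, which bears H9 and C9, and partner B is `C[NH:6]N`, which bears H6 and N6. The products are `C=[C:9](C)[N:6](C)N` and dihydrogen. N6 keeps its methyl group and its amino group, and C9 keeps its methyl group and its double bond. Two bonds break, C9-H9 and N6-H6, and two bonds form, H6-H9 and N6-C9.

Now follow the reasoning as it went. The forecaster pictured a ring of four atoms, built from C9, H9, H6 and N6, with all four changes happening in one motion. It reasoned that such an arrangement would be electronically disfavored, since the two hydrogens would have to pass each other while still bound to their partners. The forecaster argued that H6-H9 could form only once both old bonds were much weakened. C9-H9 was expected to be a strong bond, and the lone pair on N6 was thought to give no large help. The forecaster concluded that all of this would weigh heavily on the barrier. At the transition state, C9-H9 should be stretched past its normal length, and N6-C9 should be only partly formed. The forecaster assumed that the step would be somewhat endothermic, which should pull the saddle toward the products. It reasoned that the bonds would still be only partly formed there. The forecaster concluded that the transition state would be central.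

Let us take the calculation in the order of your question, beginning with the height of the climb, and here barriers are counted from the complex of the two partners; unless something else is named they are given in electronic energy, in the gas phase, at ωB97M-V/def2-TZVP//B3LYP-D3(BJ)/def2-SVP. Starting from the separated molecules, there is a barrier of 71.7 kcal/mol in electronic energy above the separated molecules at B3LYP-D3(BJ)/def2-SVP in the gas phase. From the complex, the calculation gives a barrier of 77.3 kcal/mol in electronic energy above the complex of the two partners at ωB97M-V/def2-TZVP//B3LYP-D3(BJ)/def2-SVP in the gas phase. The blind forecast of 90.0 kcal/mol for the barrier in electronic energy above the complex of the two partners at ωB97M-V/def2-TZVP//B3LYP-D3(BJ)/def2-SVP in the gas phase came out 12.7 kcal/mol too high.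

Where does the climb come from, partner by partner? The electronic distortion energy of partner A at B3LYP-D3(BJ)/def2-SVP in the gas phase, 101.9 kcal/mol, is larger than that of partner B, 11.2 kcal/mol. Against this stands an electronic interaction energy of -41.3 kcal/mol between the two distorted partners at the transition state at B3LYP-D3(BJ)/def2-SVP in the gas phase. The frontier orbitals of the two partners come next. Partner B has the HOMO of partner B at -5.2 eV at B3LYP-D3(BJ)/def2-SVP, and partner A has the LUMO of partner A at 0.4 eV at B3LYP-D3(BJ)/def2-SVP. The gap from the HOMO of partner B to the LUMO of partner A at B3LYP-D3(BJ)/def2-SVP, 5.7 eV, is smaller than the gap from the HOMO of partner A to the LUMO of partner B at B3LYP-D3(BJ)/def2-SVP, 8.5 eV.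

Turn now to the ring itself, one bond at a time. The optimised structure has an N6-C9 distance of 1.51 Å at the transition state, and the path ends with an N6-C9 distance of 1.40 Å at the product end of the path. The blind forecast of 2.00 Å for N6-C9 at the transition state came out 0.49 Å too long. On partner A, the computed saddle point has a C9-H9 distance of 1.85 Å, and the path starts from a C9-H9 distance of 1.10 Å at the reactant end of the path. The blind forecast of 1.50 Å for C9-H9 at the transition state came out 0.35 Å too short. The two remaining bonds of the ring stand at an N6-H6 distance of 1.09 Å and an H6-H9 distance of 1.46 Å.

Next come bond orders and charges, and the charges are IAO charges and the bond orders are of Wiberg's kind, in the IAO basis, at B3LYP-D3(BJ)/def2-SVP. Within the ring, the bond order of H6-H9 at the transition state, 0.17, is smaller than that of N6-C9, 0.88. Of the two bonds that break, the bond order of C9-H9 at the transition state, 0.28, is smaller than that of N6-H6, 0.67. The path starts with H9 with a charge of 0.13 e at the reactant end of the path and arrives at H9 with a charge of -0.43 e at the transition state. On the nitrogen side, the same two points have N6 with a charge of -0.32 e at the reactant end of the path and N6 with a charge of 0.00 e at the transition state.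

Now for the look of the transition state, bond by bond. N6-C9 has made 80% of its change in bond order, and C9-H9 has made 70% of its change in bond order. N6-H6 has made 28% of its change in bond order, and H6-H9 has made 17% of its change in bond order. On average the four forming and breaking bonds stand at 49% of their change in bond order. The ring shows a synchronicity of 0.64 at the transition state. The blind forecast that the transition state would be central holds: this is a central transition state.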